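The bonds to be made and broken stand between the labelled atoms of `Clc1ccccc1[C:6](/[CH:7]=[CH:3]\[CH:8]=[CH2:1])=[CH2:2]>>Clc1ccccc1[C:6]1=[CH:7][CH:3]=[CH:8][CH2:1][CH2:2]1`. As drawn, from left to right, this step is a 6 pi electrocyclic ring closure.

C1-C2 is the one bond that has to be made, and no bond has to be broken outright: every other change is a change of bond order along a single carbon chain. The reactant `[CH2:1]=[CH:8]/[CH:3]=[CH:7]\[C:6](=[CH2:2])c1ccccc1Cl` is an open chain of six carbons, running C2, C6, C7, C3, C8, C1. It holds three double bonds, C6-C2, C3-C7 and C1-C8, linked by the single bonds C7-C6 and C8-C3. Both ends of the chain are methylene groups: C1 and C2 each carry two hydrogens. C3, C7 and C8 each carry one hydrogen. C6 is the one substituted carbon of the chain. It holds an ortho-chlorophenyl group, a benzene ring with chlorine on the carbon next to the point of attachment. The bonds of that benzene ring are drawn the same on both sides of the arrow. Across the central double bond, C3-C7, the drawn stereochemistry places C6 and C8 cis to each other. Neither side bears a formal charge.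

C1-C2 forms between the two methylene ends. C1-C8 drops to a single bond, C3-C7 drops to a single bond, and C6-C2 drops to a single bond. C8-C3 rises to a double bond, and C7-C6 rises to a double bond. What is new in the product `Clc1ccccc1[C:6]1=[CH:7][CH:3]=[CH:8][CH2:1][CH2:2]1` is a carbocycle of six atoms, closed by C1-C2, with two adjacent ring methylene groups at C1 and C2 and two conjugated ring double bonds, the ortho-chlorophenyl group standing on the alkene carbon C6.

In this class one molecule passes through the saddle point; level, geometries and harmonic frequencies: B3LYP-D3(BJ)/def2-SVP; an ideal gas, 298.15 K, 1 atm; barriers count from the reactant at its lowest located minimum. Added here are the changes in zero-point energy and thermal enthalpy and the entropy term, which is minus the temperature times the change in entropy. 25.6 kcal/mol in electronic energy, 26.5 kcal/mol in free energy: a correction of +0.9 kcal/mol. The entropy term alone comes to +1.6 kcal/mol: a single molecule keeps its translation and nearly all its rotation on the way to the saddle point. 173 reactions counted for the class: a median correction of +0.8 kcal/mol, four in five between 0.0 kcal/mol and +1.3 kcal/mol; here it lies inside that range. Among these reactions a correction of +0.8 kcal/mol brought the electronic barrier to the one in free energy, within a margin of 0.8 kcal/mol, in at least four cases in five. For this reaction the sum is 26.4 kcal/mol, the computed barrier 26.5 kcal/mol: a gap of 0.1 kcal/mol, inside the margin.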